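A: Take the reactant end of the path, with the reaction as drawn: `CC(C)O[C:5]1=[CH:8][CH:1]=[CH:7][C@@H:3]1[SiH3:2]>>CC(C)O[C:5]1=[CH:3][C@@H:7]([SiH3:2])[CH:1]=[CH:8]1`.

B: What sits on the ring at that end?

A: The ring has five carbon atoms. C3 is the saturated one: it carries the silyl group and a hydrogen. C5 carries the isopropoxy group through its oxygen. The double bonds are C5-C8 and C1-C7. As drawn, from left to right, this step is a [1,5]-sigmatropic shift of a silyl group around a cyclopentadiene ring.

B: Which bonds have to change?

A: Si2-C7 forms and Si2-C3 breaks. As drawn, C3-C5 rises to a double bond, C1-C8 rises to a double bond, C7-C1 drops to a single bond and C8-C5 drops to a single bond. The silyl group goes from C3 to its ring neighbour C7.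

B: What does the drawn product look like?

A: There C7 is the saturated ring carbon, carrying the silyl group and a hydrogen. C3 keeps its hydrogen as well, and the double bonds are C3-C5 and C1-C8.

B: And the oxygen?

A: It stays on C5 in both structures. The ring stays closed on both sides of the arrow.

B: Which conventions do we use for the numbers?

A: Two of them. Unless something else is named, barriers are counted from the minimum at the reactant end of the path and given in electronic energy, in the gas phase, at B3LYP-D3(BJ)/def2-SVP. By bond order is meant the Wiberg bond order in the IAO basis, by charge the IAO charge. Now look at Si2 with its two ring partners, C3 and C7. The point at 26% of the stretch of the path in which the bonds change has an electronic energy at B3LYP-D3(BJ)/def2-SVP in the gas phase of 10.3 kcal/mol above the minimum at the reactant end of the path, with 2.36 Å for Si2-C7 (bond order 0.15), 1.98 Å for Si2-C3 (0.73).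

B: Where does the transition state lie?

A: The transition state comes at 49% of the stretch of the path in which the bonds change.

B: How far have the bond changes come there?

A: Judged by how far the bond changes have come at the transition state, 52% on average (under 40% early, over 60% late), the transition state is central; the per cent of the stretch says where it lies on the way, which is another measure.

B: How high is that transition state?

A: The calculation gives a 16.9 kcal/mol barrier in electronic energy above the minimum at the reactant end of the path at B3LYP-D3(BJ)/def2-SVP in the gas phase. Beside it stands a 15.3 kcal/mol barrier in electronic energy above the minimum at the reactant end of the path at ωB97M-V/def2-TZVP//B3LYP-D3(BJ)/def2-SVP in the gas phase. The path runs in one stage.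

B: And Si2, with C3 and C7, on the far side of the transition state?

A: The point at 76% of the stretch of the path in which the bonds change has an electronic energy at B3LYP-D3(BJ)/def2-SVP in the gas phase of 10.1 kcal/mol above the minimum at the reactant end of the path, with 1.95 Å for Si2-C7 (bond order 0.74), 2.41 Å for Si2-C3 (0.12). At 76% of that stretch the path is not yet at its end: the energy there lies 7.4 kcal/mol above the minimum at the product end of the path. The calculation gives a reaction energy of 2.7 kcal/mol in electronic energy between the minima at the two ends of the path at B3LYP-D3(BJ)/def2-SVP in the gas phase.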